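`s1c2c(CCCC2)c(C#N)c1NC(c1c(Cl)cc(Cl)c(c1)S(=O)([N:5]1[CH2:3][CH2:7][CH:6]([C:1](O)=O)[CH2:2][CH2:4]1)=O)=O`

I start with what hangs on the ring. N5 carries a sulfonyl group, and that sulfur holds a dichlorophenyl ring bearing an amide. C6 carries the carboxylic acid through C1. Farther out, the amide nitrogen leads to a thiophene with a nitrile on it, fused to a carbocycle.

`s1c2c(CCCC2)c(C#N)c1NC(c1c(Cl)cc(Cl)c(c1)S(=O)([N:5]1[CH2:3][CH2:7][CH:6]([C:1](O)=O)[CH2:2][CH2:4]1)=O)=O`

I follow the moving part around the ring: C3-C7-C6-C2-C4-N5, then back to C3. No bond forms or breaks: this is a piperidine ring passing out of its chair. The chair is the one in which C1 on C6 is equatorial. Coordinates and energies are those of a neural network potential named OrbMol v2. First comes the blind forecast, made from the drawing and the motion alone.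

The forecaster began from the acid group's comfortable seat, with no axial crowding to relieve, and reasoned that leaving the chair meant forcing several ring torsions through near-eclipsed positions. A plain carbocycle of the same ring size served as the baseline for both the barrier and the twist-boat penalty. The forecaster then judged that the electron-withdrawing aryl sulfonyl group left N5 flatter than an ordinary amine nitrogen and easy to pyramidalise, with softer torsions and more adaptable bonds, which would trim both figures a little because eclipsing around N5 cost less. The sulfonyl group was expected to stay roughly pseudo-equatorial in the twist form and add little strain, though its aryl group might reorient slightly. Across the ring, the acid could swing toward the sulfonyl group and its hydroxyl might reach a sulfonyl oxygen, but a full flagpole approach looked strained, so only modest stabilisation of the end form was allowed. The remote dichloroaryl amide and the thiophene portion were treated as spectators. The forecast settled on a barrier slightly below the carbocycle value and an end form somewhat above the start.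

Now the calculation. The two minima are a chair and a boat-like form. Gas-phase electronic energy is meant, counted from the starting form. I find a barrier of 7.9 kcal/mol. A single initial conformer stands behind the barrier. The second minimum sits 4.2 kcal/mol above the first, and that leaves 3.7 kcal/mol for the reverse step. What does the ring do on the way? In the chair the total pucker of the ring is 0.50 Å, at the transition state 0.53 Å, in the boat-like form 0.67 Å. And N5? At the transition state the sum of the three bond angles at N5 comes to 358°; it is about 355° in the chair and about 360° in the boat-like form. The potential aims to copy ωB97M-V in def2-TZVPD.

Time to hold the forecast against this. The guess of 9.5 kcal/mol for the barrier turned out 1.6 kcal/mol too high. For the end minus the start the forecast stood at 4.5 kcal/mol, 0.3 kcal/mol too high. I mark the edge of this work. Other ways out of this chair, and the other chair, were not computed.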